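Notes for later, on one saddle point and the many numbers called its barrier. The step as drawn: `COC/[CH:9]=[CH:1]/[CH:3]=[CH2:6].N#C[C:4]#[CH:8]>>COC[C@H:9]1[CH:1]=[CH:3][CH2:6][CH:8]=[C:4]1C#N`. C9 carries the methoxymethyl group and sits at one end of the diene, and C6 is the bare methylene end at the other. On the alkyne, C4 carries the cyano group and C8 carries one hydrogen. As drawn, from left to right, this step is a Diels-Alder reaction with an alkyne as the dienophile. Two new bonds form, C6-C8 and C9-C4, and the product holds a ring of six atoms: C9, C1, C3, C6, C8 and C4. C3-C1 rises to a double bond, while C6-C3 and C1-C9 each drop to a single bond and C4-C8 drops from a triple to a double bond.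

How high is the climb to this saddle point? Which kind of energy does that height belong to, and from which starting point is it counted?

Convention first: unless something else is named, an energy here is an electronic energy at ωB97M-V/def2-TZVP on geometries from B3LYP-D3(BJ)/def2-SVP in the gas phase and a barrier is counted from the separated molecules. On that footing, the calculation puts the step at a barrier of 17.5 kcal/mol in electronic energy above the separated molecules at ωB97M-V/def2-TZVP//B3LYP-D3(BJ)/def2-SVP in the gas phase.

Now walk through the kinds of energy. With zero-point energy in, the barrier, counted from the separated molecules, rises by 1.5 kcal/mol when electronic energy with zero-point energy takes the place of electronic energy at B3LYP-D3(BJ)/def2-SVP in the gas phase. Enthalpy brings a barrier of 18.0 kcal/mol in enthalpy above the separated molecules at ωB97M-V/def2-TZVP//B3LYP-D3(BJ)/def2-SVP in the gas phase. On going to free energy, the barrier, counted from the separated molecules, rises by 13.4 kcal/mol when free energy (harmonic, 1 atm) takes the place of electronic energy at B3LYP-D3(BJ)/def2-SVP in the gas phase.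

The treatment of low modes after Grimme places each vibration's entropy between that of a harmonic oscillator and that of a free rotor, the softer the vibration the closer to the rotor, while zero-point energy and enthalpy stay harmonic. That treatment gives a barrier of 31.1 kcal/mol in free energy (low modes after Grimme, 1 atm) above the separated molecules at ωB97M-V/def2-TZVP//B3LYP-D3(BJ)/def2-SVP in the gas phase. A change of standard state leaves a barrier of 29.2 kcal/mol in free energy (low modes after Grimme, 1 M) above the separated molecules at ωB97M-V/def2-TZVP//B3LYP-D3(BJ)/def2-SVP in the gas phase. The harmonic counterpart is a barrier of 29.0 kcal/mol in free energy (harmonic, 1 M) above the separated molecules at ωB97M-V/def2-TZVP//B3LYP-D3(BJ)/def2-SVP in the gas phase.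

Next question: where does the count start? The two partners also form a complex, and that minimum is a starting point of its own. Counting from it gives a barrier of 18.1 kcal/mol in electronic energy above the complex of the two partners at ωB97M-V/def2-TZVP//B3LYP-D3(BJ)/def2-SVP in the gas phase. The free-energy count from the same complex comes to a barrier of 20.4 kcal/mol in free energy (low modes after Grimme, 1 M) above the complex of the two partners at ωB97M-V/def2-TZVP//B3LYP-D3(BJ)/def2-SVP in the gas phase. Counted from the complex of the two partners the barrier in electronic energy at B3LYP-D3(BJ)/def2-SVP in the gas phase is 2.4 kcal/mol higher than counted from the separated molecules. The depth of the complex is no sharp number here: in a double-zeta basis close partners borrow each other's basis functions, and that lowers both the complex and the transition state by a few kcal/mol against the separated molecules.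

Where does the step lead? The path shows a -63.7 kcal/mol reaction energy in electronic energy between the minima at the two ends of the path at B3LYP-D3(BJ)/def2-SVP in the gas phase. The step has a -65.7 kcal/mol reaction energy in electronic energy between the minima at the two ends of the path at ωB97M-V/def2-TZVP//B3LYP-D3(BJ)/def2-SVP in the gas phase.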